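On seeing `C(CCC)[N:7](CCn1c2cc3OC(C)(C=Cc3c3c2c(n1)-c1ccccc1N3C)C)CCC[CH2:3][Br:2]>>c12c3c(n(nc3-c3c(N1C)cccc3)CC[N+:7]1([CH2:3]CCC1)CCCC)cc1OC(C)(C=Cc12)C.[Br-:2]`, the forecaster reasoned that the lone pair of N7 would attack C3 from the side opposite the bromine. What happens here is a displacement of bromide by an amine of the same chain, which closes a ring.

What can be read off the drawing alone? In the reactant N7 bears a butyl group, an ethyl link to a large fused ring system, and a four-carbon chain whose terminal carbon C3 carries Br2. N7-C3 forms and C3-Br2 breaks. The new ring of the product is five-membered, its nitrogen carries a positive charge, and the bromine stands apart as bromide. What has to be known beyond that? Three things: the height of the barrier, the length of N7-C3 at the transition state, and the length of C3-Br2 there.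

How high should such a step stand? The forecaster reasoned that a neutral molecule would separate into a cation and an anion. It argued that nothing in the gas phase would ease the developing charges. It expected help from the attraction between the ammonium centre and the nearby bromide. The forecaster judged that the chain should reach the far side of C3 at small cost. It reasoned that the strong donor character of the tertiary amine should lower the barrier, and that the polarizable framework should lower it as well.

And the geometry? The forecaster pictured a late transition state with much of the charge separation present. It expected the carbon-bromine bond to be strongly stretched. It reasoned that the ring tether would restrict the approach, so N7-C3 should be a little long for a forming bond.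

Each of these claims needs a number, and the energy comes with conditions: the measure is gas-phase electronic energy, from the reactant-side minimum. A neural network potential named OrbMol v2 supplied both energies and geometries. The step faces a 23.2 kcal/mol barrier. The blind guess of 22.0 kcal/mol for the barrier was 1.2 kcal/mol too low. What of the two sides of the step? They differ by a -4.2 kcal/mol reaction energy, from start to end of the path, with the products together as an ion pair. The path started from one initial conformer.

How far has each bond changed at the saddle point? GFN2-xTB gave the Wiberg bond orders. The transition state has an N7-C3 bond order of 0.35 at the saddle, beside a C3-Br2 bond order of 0.53.

What do the lengths say? Take the forming bond, with N7-C3 of length 1.53 Å at the path's end. The saddle point shows an N7-C3 separation of 2.01 Å at the transition state. The guess of 2.05 Å for N7-C3 came out 0.04 Å too long.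

That leaves the breaking bond. The reactant has C3-Br2 measuring 1.95 Å at the path's start. The optimised saddle point shows C3-Br2 measuring 2.52 Å at the saddle. The guess of 2.60 Å for C3-Br2 ended up 0.08 Å too long. The potential mimics ωB97M-V in def2-TZVPD.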